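How high is the barrier of the step `CC(=O)[CH:9]=[N+:2]=[N-:4].C/[CH:6]=[N:5]/C>>CC(=O)[C@@H:9]1[N:2]=[N:4][N:5](C)[C@H:6]1C`, and how far does that number differ from one level of theory to another?

Two bonds have to be made: C9-C6 forms between the diazo carbon and the imine carbon, and N4-N5 forms between the terminal nitrogen of the diazo group and the imine nitrogen. No bond is drawn as breaking outright. C9-N2 drops to a single bond, and C6-N5 drops to a single bond. C9 carries the carbonyl group, C6 a methyl group and N5 another methyl group. The atoms C9, N2, N4, N5 and C6 make up the ring of the drawn product, a ring of five atoms in which C9 and C6 are neighbours. The formal charges on N2 and N4 of the diazo compound are absent from the product. The step drawn here, read from left to right, is a 1,3-dipolar cycloaddition of a diazo compound to an imine.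

The saddle point and the minima on both sides were optimised at B3LYP-D3(BJ)/def2-SVP. At the saddle point the reacting atoms form a ring of five atoms, and the carbonyl group on C9 is s-trans, with its oxygen on the side of its bond to C9 away from the double bond C9-N2. Every other level named here is a single point on those optimised structures.

Three questions are open. How high is the barrier at the level of the optimisation? What does each single-point level give for the barrier and for the reaction energy? By how much does each of those barriers differ from the one at the level of the optimisation?

Barriers are counted from the separated molecules; unless something else is named they are given in electronic energy, in the gas phase, at B3LYP-D3(BJ)/def2-SVP. To begin, the calculation gives a barrier of 21.4 kcal/mol in electronic energy above the separated molecules at B3LYP-D3(BJ)/def2-SVP in the gas phase. The whole step comes with a -20.7 kcal/mol reaction energy in electronic energy between the separate, relaxed molecules of the two sides at B3LYP-D3(BJ)/def2-SVP in the gas phase.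

The first single point is M06-2X/6-311+G(d,p), with a functional and a basis set of its own. Here the step has a barrier of 23.9 kcal/mol in electronic energy above the separated molecules at M06-2X/6-311+G(d,p)//B3LYP-D3(BJ)/def2-SVP in the gas phase. From start to end, the computed result is a -22.0 kcal/mol reaction energy in electronic energy between the separate, relaxed molecules of the two sides at M06-2X/6-311+G(d,p)//B3LYP-D3(BJ)/def2-SVP in the gas phase. In electronic energy in the gas phase, the change from B3LYP-D3(BJ)/def2-SVP to M06-2X/6-311+G(d,p)//B3LYP-D3(BJ)/def2-SVP raises the barrier, counted from the separated molecules, by 2.5 kcal/mol.

The remaining two single points share one basis set and differ in the functional. The calculation next yields a barrier of 24.3 kcal/mol in electronic energy above the separated molecules at ωB97M-V/def2-TZVP//B3LYP-D3(BJ)/def2-SVP in the gas phase. Beside it stands a -23.2 kcal/mol reaction energy in electronic energy between the separate, relaxed molecules of the two sides at ωB97M-V/def2-TZVP//B3LYP-D3(BJ)/def2-SVP in the gas phase. In electronic energy in the gas phase, the change from B3LYP-D3(BJ)/def2-SVP to ωB97M-V/def2-TZVP//B3LYP-D3(BJ)/def2-SVP raises the barrier, counted from the separated molecules, by 2.9 kcal/mol.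

The last single point assigns the step a barrier of 26.5 kcal/mol in electronic energy above the separated molecules at ωB97X-D/def2-TZVP//B3LYP-D3(BJ)/def2-SVP in the gas phase. For the two sides it has a -21.4 kcal/mol reaction energy in electronic energy between the separate, relaxed molecules of the two sides at ωB97X-D/def2-TZVP//B3LYP-D3(BJ)/def2-SVP in the gas phase. In electronic energy in the gas phase, the change from B3LYP-D3(BJ)/def2-SVP to ωB97X-D/def2-TZVP//B3LYP-D3(BJ)/def2-SVP raises the barrier, counted from the separated molecules, by 5.1 kcal/mol.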